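`[CH2:6]=[S+:5][O-:3].C[C:4](C)=[CH:2]C(F)(F)F>>C[C:4]1(C)[CH2:6][S:5][O:3][C@@H:2]1C(F)(F)F`

`[CH2:6]=[S+:5][O-:3].C[C:4](C)=[CH:2]C=O>>C[C:4]1(C)[CH2:6][S:5][O:3][C@@H:2]1C=O`

The two reactions shown share their class: either one, taken from left to right as drawn, is a 1,3-dipolar cycloaddition of a sulfine (a thiocarbonyl oxide) to an alkene.

The trifluoromethyl member and the formyl member have the same sulfine on the left-hand side, with C6 doubly bonded to S5 and S5 bonded to O3; S5 carries a positive formal charge and O3 a negative one. Its partner in each case is an alkene with the double bond C4-C2, in which C4 bears two methyl groups and C2 bears one hydrogen. The third substituent on C2 is the one group that is changed: the trifluoromethyl group in the trifluoromethyl member, the formyl group in the formyl member. The right-hand side of each reaction is a single molecule, a five-membered ring that runs through C4, C6, S5, O3 and C2 and closes back on C4. Two bonds are new on that side, C6-C4 and O3-C2. C6-S5 drops to a single bond, C4-C2 drops to a single bond, and the formal charges on S5 and O3 are gone. The changed group sits directly on C2, an atom whose bonds change, on both sides: on an alkene carbon on the left, and on the ring carbon bonded to O3 on the right.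

The same structures, those optimised at B3LYP-D3(BJ)/def2-SVP, are used at both levels; the four reaction energies are electronic energies, computed for the gas phase; lower means more negative or less positive, and a lower member is named only where the two differ by more than 1.0 kcal/mol; for both members the reaction energy is taken between the separate, relaxed molecules of the two sides, right-hand side less left-hand side.

The trifluoromethyl member's reaction energy at M06-2X/def2-TZVP amounts to -34.9 kcal/mol, the formyl member's to -32.5 kcal/mol; the two differ by 2.4 kcal/mol, with the trifluoromethyl member the lower.

The reaction energies at ωB97M-V/def2-TZVP are -33.4 kcal/mol (the trifluoromethyl member) and -31.2 kcal/mol (the formyl member), so that the trifluoromethyl member lies 2.2 kcal/mol lower.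

On paper, the formyl member's reaction forwards and the trifluoromethyl member's backwards add up to an exchange, whose energy is the formyl member's reaction energy less the trifluoromethyl member's.

Between M06-2X/def2-TZVP and ωB97M-V/def2-TZVP the shifts in reaction energy are +1.5 kcal/mol for the trifluoromethyl member, +1.3 kcal/mol for the formyl member; the difference was +2.4 kcal/mol and becomes +2.2 kcal/mol: a change of 0.2 kcal/mol.

For this class the count runs over 480 pairs, which draw on 376 reactions: by size, reaction energies shift by 0.6 kcal/mol in the median and differences change by 0.3 kcal/mol; eight in ten differences change by no more than 0.7 kcal/mol; a lower member is named at M06-2X/def2-TZVP in 354 pairs; at ωB97M-V/def2-TZVP that member stays lower in 334, gives way in none, and the call is too close in 20; this pair is part of that count.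

If the pair is a new one of this class, take the difference as it stands at M06-2X/def2-TZVP and use that value at ωB97M-V/def2-TZVP: eight pairs out of ten stay within 0.7 kcal/mol; the lower member stays the lower in 334 of 354 pairs that can be ranked; one reaction energy alone shifts by 0.6 kcal/mol in the median, at least double the 0.3 kcal/mol of a difference; what is measured is the change of level, not the error of either level.

Carried over unchanged, this pair's difference would be off by 0.2 kcal/mol, within the 0.7 kcal/mol allowed; and the trifluoromethyl member keeps the lower reaction energy from M06-2X/def2-TZVP to ωB97M-V/def2-TZVP.

How often such an estimate holds was counted on some computed cases of the class; for further cases it may hold less often.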